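`CC(=O)N(C)[C@]1(C)C[C@@H:3]2[CH:5]=[N:9][C@H:2]1[N:4]=[N:8]2`

The bonds at stake are C3-N8 and N4-C2, and both have to break in `CC(=O)N(C)[C@]1(C)C[C@@H:3]2[CH:5]=[N:9][C@H:2]1[N:4]=[N:8]2>>CC(=O)N(C)[C@]1(C)C[CH:3]=[CH:5][N:9]=[CH:2]1.[N:8]#[N:4]`. No new bond forms between atoms that were apart. In the reactant, C2 and C3 are the bridgeheads of a bicyclic skeleton and are joined by three bridges: N4 with N8, N9 with C5, and a two-carbon bridge made of a methylene and a quaternary carbon. C2 carries N4 and N9, and the quaternary carbon is its third ring neighbour; C3 carries N8 and C5, and the methylene is its third. Each of C2, C3 and C5 carries one hydrogen in the reactant. The quaternary carbon bears a methyl group and the nitrogen of an acetyl amide, and these stay as drawn on both sides of the arrow. Once C3-N8 and N4-C2 are gone, N8 and N4 leave as dinitrogen. The remaining organic molecule holds a single six-membered ring. In the drawing, N8-N4 rises to a triple bond, C3-C5 rises to a double bond, C2-N9 rises to a double bond, and N9-C5 drops to a single bond.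

The step drawn here, read from left to right, is a retro-Diels-Alder loss of dinitrogen from the bicyclic adduct of an azine and an alkene.

A reader with the structures alone can say which bonds must change; how much energy that takes and where along the path it happens are for the calculation. What follows is electronic energy at B3LYP-D3(BJ)/def2-SVP in the gas phase wherever nothing else is named, with each barrier counted from the minimum at the reactant end of the path. Bond orders are Wiberg bond orders in the IAO basis.

The account now runs along the path from the reactant end to the product end. The path runs in one stage. The bonds to watch are C3-N8 and N4-C2: 2% into the stretch of the path in which the bonds change, the electronic energy at B3LYP-D3(BJ)/def2-SVP in the gas phase stands at 1.9 kcal/mol above the minimum at the reactant end of the path; C3-N8 is 1.58 Å long (bond order 0.87), N4-C2 is 1.58 Å long (0.88).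

Where does the transition state lie? The transition state lies at 28% of the stretch of the path in which the bonds change. How high is the barrier? The climb comes out as a 9.0 kcal/mol barrier in electronic energy above the minimum at the reactant end of the path at B3LYP-D3(BJ)/def2-SVP in the gas phase. Beside it stands a 12.6 kcal/mol barrier in electronic energy above the minimum at the reactant end of the path at ωB97M-V/def2-TZVP//B3LYP-D3(BJ)/def2-SVP in the gas phase. How far have the two breaking bonds come at that transition state? The two breaking bonds have made 41% of their change in bond order at the transition state, on average: by that measure (under 40% early, over 60% late) it is central; where it lies on the way, in per cent of the stretch, is another measure.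

Once more the pairs to look at are C3 with N8 and N4 with C2: 95% into the stretch of the path in which the bonds change, the electronic energy at B3LYP-D3(BJ)/def2-SVP in the gas phase stands at 17.0 kcal/mol below the minimum at the reactant end of the path; C3-N8 is 2.58 Å long (bond order 0.05), N4-C2 is 2.42 Å long (0.06). The point at 95% of that stretch is not the path's end: its energy stands 14.9 kcal/mol above the minimum at the product end of the path. The calculation gives a -31.9 kcal/mol reaction energy in electronic energy between the minima at the two ends of the path at B3LYP-D3(BJ)/def2-SVP in the gas phase.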